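A: Take the step as drawn: `C/[N:9]=[C:1](C1CC1)/[CH:8]=[C:3](/C)[O:7][C:5](C)=O>>C[N:9](/[C:1](C1CC1)=[CH:8]\[C:3](C)=[O:7])[C:5](C)=O`. N9 carries a methyl group and a double bond to C1. C1 also carries a cyclopropyl group and is joined to C8. C8 bears one hydrogen and a double bond to C3. C3 carries a methyl group and O7, and O7 holds an acetyl group through C5.

B: So three carbons, C1, C8 and C3, stand between N9 and O7. Where does the acetyl group end up?

A: On N9. In the product N9 is bonded to its methyl group, to C1 and to C5, while O7 is a ketone oxygen on C3. Reactant and product hold the same atoms, so the step is an isomerisation in which the acetyl group passes from oxygen to nitrogen.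

B: Which bonds does that take?

A: One forms and one breaks: N9-C5 forms and O7-C5 breaks. C5 keeps its methyl group and its own carbonyl oxygen on both sides of the arrow.

B: And the carbon chain between N9 and O7?

A: Its double bonds shift along by one place. N9-C1 drops to a single bond, C1-C8 rises to a double bond, C8-C3 drops to a single bond, and C3-O7 rises to a double bond.

B: The cyclopropyl group on C1 and the methyl group on C3 stay as they are?

A: They do: the three-membered ring is intact in the product, and neither group holds a bond that changes.

B: How high is the saddle point between these two structures?

A: No structure was relaxed in a solvent: each number there rests on single points at the gas-phase geometries and is set against the gas phase; energies are electronic, at B3LYP-D3(BJ)/def2-SVP, the barrier counted from the minimum at the reactant end of the path; 0.5 kcal/mol or less counts as about the same.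

B: For this passage of the acetyl group from O7 to N9 the calculation finds a barrier of 1.9 kcal/mol in the gas phase.

A: In the conductor-like model acetonitrile lowers the barrier by 1.6 kcal/mol and toluene lowers it by 0.9 kcal/mol.

B: In SMD acetonitrile lowers the barrier by 1.3 kcal/mol and toluene lowers it by 0.6 kcal/mol.

A: Which of the two continuum models is used, the conductor-like one or SMD, moves the barrier by no more than 0.5 kcal/mol for either solvent.

B: Charges are IAO charges.

A: As drawn, N9 is the nitrogen, O7 the oxygen on C3, C5 the acetyl carbonyl carbon, and C1, C8 and C3 the chain between N9 and O7; N9-C5 forms, O7-C5 breaks, N9-C1 drops to a single bond, C1-C8 rises to a double bond, C8-C3 drops to a single bond, and C3-O7 rises to a double bond.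

B: Signs aside, the labelled atoms bear about as much charge at the transition state as at the reactant end of the path. Take 100 steps computed alike whose labelled atoms bear about as much charge, signs aside, at the transition state: acetonitrile in the conductor-like model lowers the barrier in 51 of them, leaves it about the same in 33 and raises it in 16; this step is among the 51 with the lower barrier; in SMD acetonitrile lowers this step's barrier.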